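`C[Si](C)(C)Oc1ccc2[c:3]([C:4](=[O:10])[O-:1])[n:8][o:5][c:9]2c1`

On C3 of the five-membered ring sits a carboxylate group, C4 with its oxygens O1 and O10, and the formal negative charge stands on O1. Next to C3 in that ring stands N8, bonded to O5, and O5 is bonded to C9 of the benzene ring, which also carries a trimethylsilyloxy group. The step as drawn is `C[Si](C)(C)Oc1ccc2[c:3]([C:4](=[O:10])[O-:1])[n:8][o:5][c:9]2c1>>C[Si](C)(C)Oc1ccc([C:3]#[N:8])[c:9]([O-:5])c1.[C:4](=[O:10])=[O:1]`. The step drawn here, read from left to right, is a Kemp decarboxylation, in which a 1,2-benzisoxazole-3-carboxylate loses carbon dioxide as the N-O bond breaks, drawn as one step.

Reading the two sides against each other, two bonds break, C4-C3 and N8-O5, and none forms. On the product side C3 and N8 are joined in a cyano group, O5 is an anionic oxygen on C9, and C4 has left as carbon dioxide. Three things have to be known. Does an intermediate stand between the two breakings? Which bond gives way first? And how much has O5 taken on by the saddle point?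

On the first question, the path runs in one stage. In the reactant the calculation has a C4-C3 distance of 1.53 Å at the reactant end of the path and an N8-O5 distance of 1.41 Å. The saddle point, with a single imaginary frequency of 401i cm-1, shows C4-C3 at 1.80 Å and N8-O5 at 2.14 Å at the transition state.

Distances alone compare two different kinds of bond, so a common measure is needed. Here bond orders are Wiberg bond orders in the IAO basis and charges are IAO charges. How far has each bond come? C4-C3 has covered 45% of the way to its product bond order at the transition state, while N8-O5 has covered 67% of the way to its product bond order. As for the sequence, along the path C4-C3 lags behind N8-O5. How closely do the two run? The calculation assigns the step a synchronicity of 0.80 at the transition state. And where on the path does this point lie? The saddle point is central.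

What of the oxygen that must end up anionic? O5 starts with a charge of -0.22 e on O5 at the reactant end of the path and then carries a charge of -0.53 e on O5 at the transition state.

Now the energy, and a sceptic needs to know what it is counted against: unless something else is named, barriers are counted from the reactant at its lowest located minimum and given in electronic energy with zero-point energy, in a conductor-like polarizable continuum model of acetonitrile, at B3LYP-D3(BJ)/ma-def2-SVP (with p functions on hydrogen); the geometries were optimised in that medium too. How high is the barrier, and how much hangs on the functional? With the saddle point and the minima on both sides kept as optimised at B3LYP-D3(BJ)/ma-def2-SVP (with p functions on hydrogen), the barrier in electronic energy with zero-point energy above the reactant at its lowest located minimum in a conductor-like polarizable continuum model of acetonitrile comes to 17.2 kcal/mol at B3LYP-D3(BJ)/ma-def2-SVP (with p functions on hydrogen), 25.7 kcal/mol at M06-2X/def2-TZVP, 24.6 kcal/mol at ωB97M-V/def2-TZVP and 23.4 kcal/mol at ωB97X-D/def2-TZVP.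

What does the continuum do to the height? The barrier, counted from the reactant at its lowest located minimum, rises by 12.8 kcal/mol on the way from the gas phase into a conductor-like polarizable continuum model of acetonitrile, at B3LYP-D3(BJ)/ma-def2-SVP (with p functions on hydrogen), both on the geometries optimised in a conductor-like polarizable continuum model of acetonitrile, in electronic energy.

Where does the step end? The two separated products close it with a reaction energy that comes to -24.6 kcal/mol in electronic energy with zero-point energy between the separate, relaxed molecules of the two sides at B3LYP-D3(BJ)/ma-def2-SVP (with p functions on hydrogen) in a conductor-like polarizable continuum model of acetonitrile.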